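A: Two bonds are at stake in `N#Cc1ccc([C:7](=[S:9])[O:6][c:8]2ccccc2)cc1>>N#Cc1ccc([C:7]([S:9][c:8]2ccccc2)=[O:6])cc1`: C8-S9 forms and C8-O6 breaks.

B: And the carbon that holds O6 and S9?

A: C7 stays bound to both atoms. O6-C7 rises to a double bond and C7-S9 drops to a single bond. The ring with the cyano group stays on C7 throughout, and C8 belongs to the unsubstituted phenyl ring. The step drawn here, read from left to right, is a 1,3 shift of an aryl group from oxygen to sulfur in O-aryl thiono compounds.

B: Where were the structures found?

A: The saddle point and the minima on both sides were optimised at B3LYP-D3(BJ)/def2-SVP. Every other level here is a single point on those geometries.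

B: Then the open questions are these. How high is the saddle point that carries C8 from O6 to S9? Where does the product lie? How far do those two numbers differ from level to level?

A: Begin with the level of the geometry. Energies are given in electronic energy at B3LYP-D3(BJ)/def2-SVP in the gas phase and a barrier is counted from the reactant at its lowest located minimum, unless something else is named. The calculation gives a barrier of 42.6 kcal/mol in electronic energy above the reactant at its lowest located minimum at B3LYP-D3(BJ)/def2-SVP in the gas phase. For the rearranged product, the step has a reaction energy that comes to -8.9 kcal/mol in electronic energy between the reactant and the product, each at its lowest located minimum at B3LYP-D3(BJ)/def2-SVP in the gas phase.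

B: Stay with B3LYP for now. What comes from B3LYP/6-31G(d)?

A: Its single point gives a barrier of 41.9 kcal/mol in electronic energy above the reactant at its lowest located minimum at B3LYP/6-31G(d)//B3LYP-D3(BJ)/def2-SVP in the gas phase. The product then stands at a reaction energy that comes to -8.5 kcal/mol in electronic energy between the reactant and the product, each at its lowest located minimum at B3LYP/6-31G(d)//B3LYP-D3(BJ)/def2-SVP in the gas phase. Going from B3LYP-D3(BJ)/def2-SVP to B3LYP/6-31G(d)//B3LYP-D3(BJ)/def2-SVP, in electronic energy in the gas phase, moves the barrier, counted from the reactant at its lowest located minimum, by 0.7 kcal/mol: the two values count as about the same.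

B: And B3LYP-D3(BJ)/def2-TZVP?

A: Here the saddle point stands at a barrier of 40.1 kcal/mol in electronic energy above the reactant at its lowest located minimum at B3LYP-D3(BJ)/def2-TZVP//B3LYP-D3(BJ)/def2-SVP in the gas phase. The product comes with a reaction energy that comes to -11.6 kcal/mol in electronic energy between the reactant and the product, each at its lowest located minimum at B3LYP-D3(BJ)/def2-TZVP//B3LYP-D3(BJ)/def2-SVP in the gas phase. Going from B3LYP-D3(BJ)/def2-SVP to B3LYP-D3(BJ)/def2-TZVP//B3LYP-D3(BJ)/def2-SVP, in electronic energy in the gas phase, lowers the barrier, counted from the reactant at its lowest located minimum, by 2.5 kcal/mol.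

B: Now the other functionals, one basis set after another. What about ωB97X-D/6-311+G(d,p)?

A: That single point yields a barrier of 44.2 kcal/mol in electronic energy above the reactant at its lowest located minimum at ωB97X-D/6-311+G(d,p)//B3LYP-D3(BJ)/def2-SVP in the gas phase. For the product it yields a reaction energy that comes to -10.7 kcal/mol in electronic energy between the reactant and the product, each at its lowest located minimum at ωB97X-D/6-311+G(d,p)//B3LYP-D3(BJ)/def2-SVP in the gas phase. Going from B3LYP-D3(BJ)/def2-SVP to ωB97X-D/6-311+G(d,p)//B3LYP-D3(BJ)/def2-SVP, in electronic energy in the gas phase, raises the barrier, counted from the reactant at its lowest located minimum, by 1.6 kcal/mol.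

B: The same functional with the other basis set, ωB97X-D/def2-TZVP?

A: The transfer of C8 then costs a barrier of 44.4 kcal/mol in electronic energy above the reactant at its lowest located minimum at ωB97X-D/def2-TZVP//B3LYP-D3(BJ)/def2-SVP in the gas phase. The overall step shows a reaction energy that comes to -11.4 kcal/mol in electronic energy between the reactant and the product, each at its lowest located minimum at ωB97X-D/def2-TZVP//B3LYP-D3(BJ)/def2-SVP in the gas phase. Going from B3LYP-D3(BJ)/def2-SVP to ωB97X-D/def2-TZVP//B3LYP-D3(BJ)/def2-SVP, in electronic energy in the gas phase, raises the barrier, counted from the reactant at its lowest located minimum, by 1.8 kcal/mol.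

B: One level remains, ωB97M-V/def2-TZVP. What does it give?

A: The saddle point has a barrier of 44.1 kcal/mol in electronic energy above the reactant at its lowest located minimum at ωB97M-V/def2-TZVP//B3LYP-D3(BJ)/def2-SVP in the gas phase. The product side has a reaction energy that comes to -10.8 kcal/mol in electronic energy between the reactant and the product, each at its lowest located minimum at ωB97M-V/def2-TZVP//B3LYP-D3(BJ)/def2-SVP in the gas phase. Going from B3LYP-D3(BJ)/def2-SVP to ωB97M-V/def2-TZVP//B3LYP-D3(BJ)/def2-SVP, in electronic energy in the gas phase, raises the barrier, counted from the reactant at its lowest located minimum, by 1.5 kcal/mol.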